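`C[C:7]([CH3:9])=[CH:4]/[C:2](C)=[N:1]/c1ccc(Br)cc1>>C[C:7](=[CH2:9])/[CH:4]=[C:2](/C)[NH:1]c1ccc(Br)cc1`

`CCC/[N:1]=[C:2](\C)[CH:4]=[C:7](C)[CH3:9]>>CCC[NH:1]/[C:2](C)=[CH:4]\[C:7](C)=[CH2:9]`

As drawn, from left to right, either reaction is a [1,5] sigmatropic shift of hydrogen from a methyl group, cis to the imine carbon and facing the lone pair of nitrogen, to the nitrogen of a 1-azadiene, giving a dienamine.

The 4-bromophenyl member and the propyl member share one reacting skeleton: N1 is double-bonded to C2, C2 is singly bonded to C4, and C4 is double-bonded to C7. C2 carries a methyl group, C4 carries one hydrogen, and C7 carries two methyl groups, of which one is C9 with its hydrogen H9. In both reactions H9-C9 breaks and H9-N1 forms in the same step. C9-C7 rises to a double bond, C7-C4 drops to a single bond, C4-C2 rises to a double bond, and C2-N1 drops to a single bond. The one group changed is the substituent on N1, which is itself a reacting atom: N1 gains the bond to the former H9. In the 4-bromophenyl member, N1 is bonded to a carbon of a benzene ring, with bromine on the ring carbon para to that position. In the propyl member, N1 is bonded to the end carbon of an unbranched three-carbon chain. Each product is a dienamine: N1 carries the former H9, C2 and the unchanged group, C2 is double-bonded to C4, and C7 is double-bonded to the methylene carbon C9 and keeps one methyl group.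

For either member a barrier is the height above the reactant at its lowest located minimum; both levels use one set of geometries, optimised at B3LYP-D3(BJ)/def2-SVP; all barriers here are electronic energies in the gas phase; no lower barrier is named where the two lie within 1.0 kcal/mol. At B3LYP-D3(BJ)/def2-SVP one finds a barrier of 24.9 kcal/mol for the 4-bromophenyl member and of 23.6 kcal/mol for the propyl member: the propyl member has the lower barrier, by 1.3 kcal/mol. For the 4-bromophenyl member the barrier at B3LYP-D3(BJ)/def2-TZVP is 26.6 kcal/mol, for the propyl member it is 25.2 kcal/mol; the propyl member's is the lower by 1.4 kcal/mol. Set against B3LYP-D3(BJ)/def2-SVP, B3LYP-D3(BJ)/def2-TZVP moves the 4-bromophenyl member's barrier by +1.7 kcal/mol and the propyl member's by +1.6 kcal/mol; the gap, the propyl member's barrier less the 4-bromophenyl member's, goes from -1.3 kcal/mol to -1.4 kcal/mol: a move of 0.1 kcal/mol. For the 188 pairs counted in this class, which 146 reactions make up, a barrier's move has a median size of 1.7 kcal/mol, a gap's move one of 0.3 kcal/mol, and eight of ten gaps move by no more than 0.9 kcal/mol; 106 of the pairs have a gap that is called at B3LYP-D3(BJ)/def2-SVP: at B3LYP-D3(BJ)/def2-TZVP the order is kept in 96 of these, turned round in none and too close to call in 10; this pair is one of those counted. Turning to a further pair of the class, take the gap at B3LYP-D3(BJ)/def2-SVP as the estimate of the gap at B3LYP-D3(BJ)/def2-TZVP, usually to within 0.9 kcal/mol; a barrier by itself moves by 1.7 kcal/mol in the median, at least twice as far as a gap (0.3 kcal/mol); how true either level is lies outside these numbers. Worked on this pair: a move of 0.1 kcal/mol, within the allowance of 0.9 kcal/mol; the order of the two holds, with the propyl member the lower at B3LYP-D3(BJ)/def2-SVP as at B3LYP-D3(BJ)/def2-TZVP.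

How often such an estimate holds was counted on some computed cases of the class; for further cases it may hold less often.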